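The ring of atoms in which the bonds change is the place to start, and the step as drawn is `Br[c:7]1[cH:8][cH:3]o[cH:1]1.O=C1C=CC(=O)[CH:6]=[C:9]1Br>>O=C1C=CC(=O)[C@H:6]2[C@H:3]3O[C@H:1]([C:7](Br)=[CH:8]3)[C@@:9]12Br`. As drawn, from left to right, this step is a Diels-Alder reaction. At the saddle point that ring holds six atoms, C3, C8, C7, C1, C9 and C6, and the saddle point is exo.

What can be read off the structures before any energy is asked for? In `Br[c:7]1[cH:8][cH:3]o[cH:1]1`, C3 and C1 both stand next to the ring oxygen, and C7 carries the bromine. In `O=C1C=CC(=O)[C:9](Br)=[CH:6]1`, C6 carries a hydrogen, C9 carries the bromine, and a double bond joins the two. Two bonds form, C3-C6 and C1-C9. C8-C7 rises to a double bond. C3-C8 drops to a single bond, C7-C1 drops to a single bond, and C6-C9 drops to a single bond.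

A sceptic next asks which structures stand behind an energy. The saddle point and the minima on both sides were optimised at B3LYP-D3(BJ)/def2-SVP, and every other level here is a single point on those structures. How high is the barrier at the geometry's own level? What number does another basis set give, and what number does another functional give? How far does each stand from the geometry's own level?

The level is B3LYP-D3(BJ)/def2-SVP in the gas phase, the energies are given in electronic energy and a barrier is counted from the separated molecules, unless something else is named. The calculation finds a 14.0 kcal/mol barrier in electronic energy above the separated molecules at B3LYP-D3(BJ)/def2-SVP in the gas phase. Change the basis set on the same structures, and the step carries a 13.7 kcal/mol barrier in electronic energy above the separated molecules at B3LYP-D3(BJ)/6-31G(d)//B3LYP-D3(BJ)/def2-SVP in the gas phase. The third basis set in this series yields an 18.2 kcal/mol barrier in electronic energy above the separated molecules at B3LYP-D3(BJ)/def2-TZVP//B3LYP-D3(BJ)/def2-SVP in the gas phase. With a different functional, the step shows a 9.9 kcal/mol barrier in electronic energy above the separated molecules at PBE0-D3(BJ)/def2-SVP//B3LYP-D3(BJ)/def2-SVP in the gas phase. That functional with its second basis set returns a 13.6 kcal/mol barrier in electronic energy above the separated molecules at PBE0-D3(BJ)/def2-TZVP//B3LYP-D3(BJ)/def2-SVP in the gas phase. One level remains, and it brings a 17.8 kcal/mol barrier in electronic energy above the separated molecules at ωB97M-V/def2-TZVP//B3LYP-D3(BJ)/def2-SVP in the gas phase.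

Now the reaction energies, in the same order of levels. The geometry's own level assigns the step a reaction energy of -8.3 kcal/mol in electronic energy between the separate, relaxed molecules of the two sides at B3LYP-D3(BJ)/def2-SVP in the gas phase. Next comes a reaction energy of -9.7 kcal/mol in electronic energy between the separate, relaxed molecules of the two sides at B3LYP-D3(BJ)/6-31G(d)//B3LYP-D3(BJ)/def2-SVP in the gas phase. Then comes a reaction energy of -3.5 kcal/mol in electronic energy between the separate, relaxed molecules of the two sides at B3LYP-D3(BJ)/def2-TZVP//B3LYP-D3(BJ)/def2-SVP in the gas phase. The different functional brings a reaction energy of -16.8 kcal/mol in electronic energy between the separate, relaxed molecules of the two sides at PBE0-D3(BJ)/def2-SVP//B3LYP-D3(BJ)/def2-SVP in the gas phase. Its second basis set brings a reaction energy of -12.8 kcal/mol in electronic energy between the separate, relaxed molecules of the two sides at PBE0-D3(BJ)/def2-TZVP//B3LYP-D3(BJ)/def2-SVP in the gas phase. The remaining level assigns a reaction energy of -13.3 kcal/mol in electronic energy between the separate, relaxed molecules of the two sides at ωB97M-V/def2-TZVP//B3LYP-D3(BJ)/def2-SVP in the gas phase.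

That leaves the distance of each barrier from the geometry's own level, and the basis sets come in turn. Going from B3LYP-D3(BJ)/def2-SVP to B3LYP-D3(BJ)/6-31G(d)//B3LYP-D3(BJ)/def2-SVP, in electronic energy in the gas phase, moves the barrier, counted from the separated molecules, by 0.3 kcal/mol: the two values count as about the same. For the third basis set, going from B3LYP-D3(BJ)/def2-SVP to B3LYP-D3(BJ)/def2-TZVP//B3LYP-D3(BJ)/def2-SVP, in electronic energy in the gas phase, raises the barrier, counted from the separated molecules, by 4.2 kcal/mol. Turning to the different functional, going from B3LYP-D3(BJ)/def2-SVP to PBE0-D3(BJ)/def2-SVP//B3LYP-D3(BJ)/def2-SVP, in electronic energy in the gas phase, lowers the barrier, counted from the separated molecules, by 4.1 kcal/mol. With its second basis set, going from B3LYP-D3(BJ)/def2-SVP to PBE0-D3(BJ)/def2-TZVP//B3LYP-D3(BJ)/def2-SVP, in electronic energy in the gas phase, moves the barrier, counted from the separated molecules, by 0.4 kcal/mol: the two values count as about the same. For the remaining level, going from B3LYP-D3(BJ)/def2-SVP to ωB97M-V/def2-TZVP//B3LYP-D3(BJ)/def2-SVP, in electronic energy in the gas phase, raises the barrier, counted from the separated molecules, by 3.8 kcal/mol.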